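`C[C:2](=[CH2:5])[C:1](C)=[O:4].C1[CH:3]=[CH:7]1`

Methyl groups stand on C2 and C1 of one reactant, a hydrogen stands on each of C3 and C7 of the other, and a ring methylene group joins C3 to C7: `C[C:2](=[CH2:5])[C:1](C)=[O:4].C1[CH:3]=[CH:7]1>>C[C:2]1=[C:1](C)[O:4][C@@H:7]2C[C@@H:3]2[CH2:5]1`. The step drawn here, read from left to right, is a hetero-Diels-Alder reaction of a heterodiene with an alkene. The heterodiene `[CH2:5]=[C:2](C)[C:1](C)=[O:4]` is a ketone whose carbonyl carbon C1 is bonded to the alkene carbon C2, with C5 as the terminal methylene carbon and O4 as the carbonyl oxygen. The alkene `[CH:7]1=[CH:3]C1` is cyclopropene, with its double bond between C3 and C7. C5-C3 forms at one terminus of the heterodiene and O4-C7 at the other. C5-C2, C1-O4 and C3-C7 each drop to a single bond, and C2-C1 rises to a double bond. In `C[C:2]1=[C:1](C)[O:4][C@@H:7]2C[C@@H:3]2[CH2:5]1` a six-membered ring of O4, C1, C2, C5, C3 and C7 is new, and it shares C3-C7 with the three-membered ring; O4 now bears C1 and C7, and C5 bears C2 and C3. The two barriers told here count from the separated molecules; in this class two molecules meet at the saddle point; all at B3LYP-D3(BJ)/def2-SVP in the gas phase, the geometries and harmonic frequencies too. The energy that vibrations keep at absolute zero, the zero-point energy, differs between starting point and saddle point: that difference is added to the electronic barrier. The electronic barrier of this step, 11.6 kcal/mol, becomes 12.9 kcal/mol with zero-point energy: the correction amounts to +1.3 kcal/mol. Four in five of 153 counted steps of the class show a correction from +1.4 kcal/mol to +2.0 kcal/mol, median +1.7 kcal/mol; this step's correction lies under that range. On a further step of the class add 1.7 kcal/mol to the electronic barrier and keep a margin of 0.3 kcal/mol: that held in at least four of five counted steps. For this step the sum is 13.3 kcal/mol, the computed barrier 12.9 kcal/mol: a gap of 0.4 kcal/mol, outside the margin. This step's numbers are for its exo transition state, which lies above the endo one. B3LYP-D3(BJ)/def2-SVP puts this step's electronic barrier too low: on the same geometries ωB97M-V/def2-TZVP gives 18.8 kcal/mol.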